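Let us start with the bonds that have to change, here on the board in `C[S@@:6](=[O:8])[C:9](C)(C)[CH2:3]CC(F)(F)F>>C[S:6][OH:8].C[C:9](C)=[CH:3]CC(F)(F)F`: H3-O8 forms, H3-C3 breaks and C9-S6 breaks. The step drawn here, read from left to right, is a sulfoxide syn elimination. We read the reactant atom by atom. S6 carries a methyl group, O8 and C9. C9 carries two methyl groups and C3. C3 carries H3 and a methylene group that leads to the trifluoromethyl group. On the right, O8 is bound to S6 and the former H3, S6-O8 drops to a single bond, and C3-C9 rises to a double bond.

The saddle point and the minima on both sides are optimised at B3LYP-D3(BJ)/def2-SVP, and every other level here is a single point on those geometries. How high is the barrier at the geometry's own level? What do the other levels give for this one saddle point? And how far does each of them stand from the geometry's own number?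

The setting, unless another is named: electronic energy, B3LYP-D3(BJ)/def2-SVP, the gas phase, with a barrier measured from the reactant at its lowest located minimum. For the step on the board, the calculation gives a barrier of 21.8 kcal/mol at B3LYP-D3(BJ)/def2-SVP in the gas phase, in electronic energy, above the reactant at its lowest located minimum. Swapping the basis set, we write down a barrier of 25.8 kcal/mol at B3LYP-D3(BJ)/6-31G(d)//B3LYP-D3(BJ)/def2-SVP in the gas phase, in electronic energy, above the reactant at its lowest located minimum. With a different functional and basis set, our column carries a barrier of 32.9 kcal/mol at M06-2X/def2-TZVP//B3LYP-D3(BJ)/def2-SVP in the gas phase, in electronic energy, above the reactant at its lowest located minimum. Beside it goes a barrier of 33.9 kcal/mol at ωB97M-V/def2-TZVP//B3LYP-D3(BJ)/def2-SVP in the gas phase, in electronic energy, above the reactant at its lowest located minimum. The column closes with a barrier of 33.6 kcal/mol at ωB97X-D/def2-TZVP//B3LYP-D3(BJ)/def2-SVP in the gas phase, in electronic energy, above the reactant at its lowest located minimum.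

Now the right-hand side of the reaction, with `CSO` and `CC(C)=CCC(F)(F)F` apart from each other. A second column opens with a 12.0 kcal/mol reaction energy at B3LYP-D3(BJ)/def2-SVP in the gas phase, in electronic energy, between the separate, relaxed molecules of the two sides. Swapping the basis set, we get a 15.4 kcal/mol reaction energy at B3LYP-D3(BJ)/6-31G(d)//B3LYP-D3(BJ)/def2-SVP in the gas phase, in electronic energy, between the separate, relaxed molecules of the two sides. The next two entries are a 15.1 kcal/mol reaction energy at M06-2X/def2-TZVP//B3LYP-D3(BJ)/def2-SVP in the gas phase, in electronic energy, between the separate, relaxed molecules of the two sides and a 16.9 kcal/mol reaction energy at ωB97M-V/def2-TZVP//B3LYP-D3(BJ)/def2-SVP in the gas phase, in electronic energy, between the separate, relaxed molecules of the two sides. This column closes with a 17.0 kcal/mol reaction energy at ωB97X-D/def2-TZVP//B3LYP-D3(BJ)/def2-SVP in the gas phase, in electronic energy, between the separate, relaxed molecules of the two sides.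

We return to the barriers and take the differences from the geometry's own level, entry by entry, in the order of the first column. In electronic energy in the gas phase, the change from B3LYP-D3(BJ)/def2-SVP to B3LYP-D3(BJ)/6-31G(d)//B3LYP-D3(BJ)/def2-SVP raises the barrier, counted from the reactant at its lowest located minimum, by 4.0 kcal/mol. For the next entry, in electronic energy in the gas phase, the change from B3LYP-D3(BJ)/def2-SVP to M06-2X/def2-TZVP//B3LYP-D3(BJ)/def2-SVP raises the barrier, counted from the reactant at its lowest located minimum, by 11.1 kcal/mol. Going down the column, in electronic energy in the gas phase, the change from B3LYP-D3(BJ)/def2-SVP to ωB97M-V/def2-TZVP//B3LYP-D3(BJ)/def2-SVP raises the barrier, counted from the reactant at its lowest located minimum, by 12.1 kcal/mol. At the foot of the column, in electronic energy in the gas phase, the change from B3LYP-D3(BJ)/def2-SVP to ωB97X-D/def2-TZVP//B3LYP-D3(BJ)/def2-SVP raises the barrier, counted from the reactant at its lowest located minimum, by 11.8 kcal/mol.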